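Study notes on one step: `[H]/N=[CH:1]\[CH2:9][C:7](=O)[CH2:3]C>>O=[C:7]=[CH2:9].[H]/N=[CH:1]\[CH2:3]C`. The forecaster thought at once of a four-center sigma-bond metathesis. Reading the drawing, C1, C9, C7 and C3 make a chain. C1 is the imine carbon, C7 is the carbonyl carbon, and C3 carries the methyl group. C3-C1 forms, while C9-C1 and C3-C7 break. C9-C7 rises to a double bond. The fragments are the ketene `C=C=O` and the imine `[H]/N=C\CC`, and the hydrogens stay where they are. At the transition state the reacting atoms form a ring of four atoms.

The forecaster pictured a cyclobutane-like transition state. It reasoned that a four-center exchange of saturated carbon-carbon bonds should be electronically very unfavorable. It argued that the orbital phases would keep the four electrons from delocalizing smoothly around the ring. The forecaster expected substantial diradical-like character in the transition state. It judged that the imine group on C1 would offer little help. It reasoned, mistakenly, that the nitrogen lone pair and the carbon-nitrogen pi bond would lie roughly orthogonal to the plane of the exchange; an imine's lone pair is at right angles to its pi orbital, so they cannot both do so. It assumed that the carbonyl oxygen on C7 would help only by stabilizing the emerging ketene. It also argued that trading a ketone for a ketene would be a thermodynamically uphill move. From all this the forecaster concluded that the barrier would sit in the range of forbidden thermal bond metatheses.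

The forecaster reasoned that an endothermic step should have a late transition state, with the ketene character already developed. It expected the forming C3-C1 to be a long partial bond. It expected C9-C1 to be largely ruptured, so that C9 could become the terminal ketene carbon. It expected the ring to be nearly symmetric, with product-like features dominant.

Now the calculation, lengths first. The path starts with C9-C1 measuring 1.52 Å at the reactant end of the path and C3-C7 measuring 1.52 Å. The path ends with C3-C1 measuring 1.51 Å at the product end of the path. How long are the partial bonds in between? The computed geometry has C3-C1 measuring 2.10 Å at the transition state. The forecast of 2.15 Å for C3-C1 is 0.05 Å longer than the calculated value and counts as a hit. For the bond joining C1 to C9, the optimised structure has C9-C1 measuring 2.56 Å. The forecast of 2.05 Å for C9-C1 is 0.51 Å shorter than the calculated value. The remaining breaking bond comes out as C3-C7 measuring 1.95 Å. C3-C7 at the transition state, 1.95 Å, is shorter than C9-C1, 2.56 Å. The ring is less symmetric than the forecaster expected.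

Lengths done. The bond orders are of Wiberg's kind, in the IAO basis and the charges are IAO charges, at B3LYP-D3(BJ)/def2-SVP. The three bonds in play show a bond order of 0.35 for C3-C1 at the transition state, a bond order of 0.13 for C9-C1 and a bond order of 0.44 for C3-C7. The pair that makes up the new double bond carries a bond order of 1.49 for C9-C7. The bond order of C9-C1 at the transition state, 0.13, is smaller than that of C3-C7, 0.44. How far has each bond come? C3-C1 stands at 34% of its change in bond order at the transition state. C9-C1 stands at 87% of its change in bond order. C3-C7 stands at 55% of its change in bond order. The three forming and breaking bonds have made 59% of their change in bond order on average, with a synchronicity of 0.76 at the transition state. The blind forecast that the transition state would be late does not hold: the transition state is central.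

On the sequence, along the path C9-C1 changes before C3-C7, and along the path C3-C1 lags behind C9-C1. Along the path the bonds change in one stage.

How do the charges sit along the chain? The imine end has a charge of 0.05 e on C1 at the reactant end of the path and then a charge of 0.10 e on C1 at the transition state. Next along the chain comes a charge of -0.34 e on C9 at the reactant end of the path, then a charge of -0.41 e on C9 at the transition state. The carbonyl carbon has a charge of 0.38 e on C7 at the reactant end of the path and then a charge of 0.32 e on C7 at the transition state. The end of the chain has a charge of -0.29 e on C3 at the reactant end of the path and then a charge of -0.27 e on C3 at the transition state.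

That leaves the energy. What follows is electronic energy at ωB97M-V/def2-TZVP on geometries from B3LYP-D3(BJ)/def2-SVP in the gas phase wherever nothing else is named, with each barrier counted from the minimum at the reactant end of the path. For the step as a whole the calculation has a 19.7 kcal/mol reaction energy in electronic energy between the minima at the two ends of the path at ωB97M-V/def2-TZVP//B3LYP-D3(BJ)/def2-SVP in the gas phase. And the climb to the transition state? Keeping the structures of the saddle point and of the minima on both sides as B3LYP-D3(BJ)/def2-SVP gave them, the barrier in electronic energy above the minimum at the reactant end of the path in the gas phase is 89.9 kcal/mol at B3LYP-D3(BJ)/def2-SVP, 92.0 kcal/mol at M06-2X/def2-TZVP and 94.3 kcal/mol at ωB97M-V/def2-TZVP. The blind forecast of 85.0 kcal/mol for the barrier in electronic energy above the minimum at the reactant end of the path at ωB97M-V/def2-TZVP//B3LYP-D3(BJ)/def2-SVP in the gas phase lies 9.3 kcal/mol under the calculated value.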